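In the step `C[C:6](C#N)=[N+:4]=[N-:1].[CH2:3]=[S:7]>>C[C@@:6]1(C#N)[N:4]=[N:1][CH2:3][S:7]1`, C6 carries a methyl group and a cyano group and is doubly bonded to N4, which is in turn doubly bonded to the terminal atom N1. In the other reactant, C3 is a bare methylene end, bearing only two hydrogens and its double bond to S7. The step drawn here, read from left to right, is a 1,3-dipolar cycloaddition of a diazo compound to a thiocarbonyl group. Of the two reactants, partner A is `C[C:6](C#N)=[N+:4]=[N-:1]`, which bears N1, N4 and C6, and partner B is `[CH2:3]=[S:7]`, which bears C3 and S7.

The drawn product contains a ring of five atoms: C6, N4, N1, C3 and S7. Two bonds form, C6-S7 and N1-C3. C6-N4 drops to a single bond, and S7-C3 drops to a single bond. C6 thereby ends up with four different groups: methyl, cyano, N4 and S7. The substituted carbon thus meets sulfur, and the terminal nitrogen meets the methylene end. What remains open cannot be read from the drawing. How far apart are the reacting atoms at the saddle point? Has one new bond come further than the other? Which partner gives electrons, and what does each pay to reach the required shape?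

In the optimised transition state, the reacting atoms form a ring of five atoms, with 2.51 Å for C6-S7 and 2.19 Å for N1-C3 at the transition state. The product has C6-S7 at 1.86 Å at the product end of the path and N1-C3 at 1.46 Å. To gauge progress, note that bond orders are Wiberg bond orders in the IAO basis and charges are IAO charges, at B3LYP-D3(BJ)/def2-SVP. The new bonds show a C6-S7 bond order of 0.29 at the transition state and an N1-C3 bond order of 0.33. The three other ring bonds stand at a C6-N4 bond order of 1.25, an S7-C3 bond order of 1.62 and an N4-N1 bond order of 2.30. In terms of progress, the two forming bonds have made 29% of their change in bond order on average, and N1-C3 and C6-S7 are about equally far along at the transition state. The calculation gives a synchronicity of 0.97 at the transition state. Along the reaction coordinate, the saddle point is early, and the path runs in one stage.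

Now the electrons. At its carbon end, partner A has -0.08 e on C6 at the reactant end of the path and 0.01 e on C6 at the transition state. At its sulfur end, partner B has 0.00 e on S7 at the reactant end of the path and -0.05 e on S7 at the transition state. Among the frontier orbitals, the gap from the HOMO of partner B to the LUMO of partner A at B3LYP-D3(BJ)/def2-SVP, 3.9 eV, is smaller than the gap from the HOMO of partner A to the LUMO of partner B at B3LYP-D3(BJ)/def2-SVP, 4.2 eV.

Next comes the energetic price of this geometry. For the energies, the setting, unless another is named: free energy (harmonic, 1 M), ωB97M-V/def2-TZVP//B3LYP-D3(BJ)/def2-SVP, the gas phase, with a barrier measured from the separated molecules. Of the two partners, the electronic distortion energy of partner B at B3LYP-D3(BJ)/def2-SVP in the gas phase, 2.8 kcal/mol, is smaller than that of partner A, 13.7 kcal/mol. Set against this cost is an electronic interaction energy of -16.9 kcal/mol between the two distorted partners at the transition state at B3LYP-D3(BJ)/def2-SVP in the gas phase.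

How high is the climb to the saddle point? The calculation gives a 14.6 kcal/mol barrier at ωB97M-V/def2-TZVP//B3LYP-D3(BJ)/def2-SVP in the gas phase, in free energy (harmonic, 1 M), above the separated molecules. And where does the step end? The ring product lies at a -22.7 kcal/mol reaction energy at ωB97M-V/def2-TZVP//B3LYP-D3(BJ)/def2-SVP in the gas phase, in free energy (harmonic, 1 M), between the separate, relaxed molecules of the two sides.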